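`c1cc(/[CH:9]=[CH:6]\[CH2:5][O:1][CH:8]=[CH2:2])co1`

C2-C9 forms and O1-C5 breaks in the same step; C8-O1 rises to a double bond, C5-C6 rises to a double bond, and C2-C8 and C6-C9 each drop to a single bond. The whole change is written `c1cc(/[CH:9]=[CH:6]\[CH2:5][O:1][CH:8]=[CH2:2])co1>>c1cc([C@H:9]([CH2:2][CH:8]=[O:1])[CH:6]=[CH2:5])co1`. The reactant, `[CH2:2]=[CH:8][O:1][CH2:5]/[CH:6]=[CH:9]\c1ccoc1`, is an open-chain ether with a furan ring at one end of its chain. Its oxygen O1 carries two carbon arms. One arm is a vinyl group: C8 is the inner carbon, bonded to O1, and C2 is the methylene end. The other arm starts at the methylene carbon C5, runs to C6 and ends at C9, and the double bond between C6 and C9 is drawn with (Z) geometry. C9 bears the furan ring and one hydrogen. The furan is a five-membered ring with one oxygen, and it is joined to C9 through a ring carbon that is not bonded to the ring oxygen. The chain carries no other substituent, and the reactant holds no stereocentre. At the transition state, C2, C8, O1, C5, C6 and C9 form a ring of six atoms, with a boat shape. The product, `[CH2:5]=[CH:6][C@@H:9]([CH2:2][CH:8]=[O:1])c1ccoc1`, is an isomer of the reactant and an open-chain aldehyde. O1 ends as the carbonyl oxygen on C8, and C8 keeps its hydrogen, which gives the aldehyde group at the end of the chain. C2 is now a methylene link between C8 and C9. C5 and C6 now make up a vinyl group on C9, with C5 as its methylene end. C9 keeps the furan ring and its hydrogen, and with the vinyl group and the methylene link it carries four different groups. It is a stereocentre, drawn with one configuration. The furan ring itself passes into the product as drawn in the reactant.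

As drawn, this reaction is a Claisen-type [3,3]-sigmatropic rearrangement of an allyl vinyl or allyl aryl ether, sulfide or amine; a card of that class is counted over 49 such reactions that we have computed ourselves, each with a path that joins its two ends; all of them are computed here along the path that passes through a boat-shaped saddle point, start from a 6-substituted allyl vinyl ether, and vary in the (Z) group on the end carbon of the allyl part. The level is ωB97M-V/def2-TZVP//B3LYP-D3(BJ)/def2-SVP in the gas phase, the energies are electronic, and a barrier counts from the minimum at the reactant end of the path. The card's barriers have a median of 39.8 kcal/mol; eight of ten lie between 37.4 kcal/mol and 41.1 kcal/mol. The card's test on itself: each member is left out in turn and given the median of the others; the mean absolute error is 1.4 kcal/mol, and 82% of the estimates lie within two kcal/mol. Left out in its turn, this reaction is given 39.6 kcal/mol. Calculated, the barrier is 39.9 kcal/mol. Against the card's middle eight tenths this barrier lies inside the span. The estimate missed by 0.3 kcal/mol, too low; that is smaller than the card's mean error of 1.4 kcal/mol. At the saddle point, C2-C9: between 2.44 Å and 2.52 Å in eight of ten of the card's reactions, 2.49 Å by the card's estimate, 2.52 Å in the calculation; O1-C5: between 1.97 Å and 2.10 Å in eight of ten of the card's reactions, 2.03 Å by the card's estimate, 2.04 Å in the calculation. Judged by how far the bond changes have come, the transition state is central.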